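`[CH2:1]=[CH2:4].[H]/N=[C:5](/N(C)N)[NH2:9]`

Let us draw the ring on the board before anything else: C4, C5, N9 and C1, four reacting atoms closed into a ring of four at the transition state. Two of these atoms come from ethene, `[CH2:1]=[CH2:4]`, and two from the other partner, `[H]/N=[C:5](/N(C)N)[NH2:9]`. In that second molecule C5 carries three nitrogen groups: the imine nitrogen, the nitrogen that bears a methyl group and an amino group, and the plain amino group N9. The product we want to reach is `[H]/N=[C:5](/N(C)N)[CH2:4][CH2:1][NH2:9]`, where the two methylene carbons now stand between C5 and N9.

We read the bond changes off the two drawings. C4-C5 forms. C1-N9 forms. C5-N9 breaks. C4-C1 drops to a single bond. So the amino group leaves C5 and ends up on the other end of the two-carbon chain, all within the same four atoms.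

What do we want to know? Where on the path does the transition state lie? How high is it? And do the making of C4-C5 and the breaking of C5-N9 go hand in hand, or one after the other?

Two conventions go on the side of the board. For everything we say on how far a bond has come, the bond orders are of Wiberg's kind, in the IAO basis. And for the heights, energies are given in electronic energy at B3LYP-D3(BJ)/def2-SVP in the gas phase, unless something else is named, and a barrier is counted from the complex of the two partners.

Now we walk along the path from the reactant end. As to the place of the top, the transition state lies at 43% of the stretch of the path in which the bonds change. We stop there and look at three bonds of the ring, the two new contacts of the ethene carbons and the old link from C5 to the amino nitrogen: at 43% of the stretch of the path in which the bonds change the electronic energy at B3LYP-D3(BJ)/def2-SVP in the gas phase is 64.6 kcal/mol above the complex of the two partners, with C4-C5 at 1.82 Å (bond order 0.58), C1-N9 at 2.00 Å (0.45), C5-N9 at 1.53 Å (0.85).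

So the height of the step is on the board. The path's own level gives a barrier of 64.6 kcal/mol in electronic energy above the complex of the two partners at B3LYP-D3(BJ)/def2-SVP in the gas phase. A single-point energy on the same geometries yields a barrier of 66.9 kcal/mol in electronic energy above the complex of the two partners at ωB97M-V/def2-TZVP//B3LYP-D3(BJ)/def2-SVP in the gas phase.

We move on, past the top, toward the product side. The thing to watch now is the amino group: which carbon holds it, and at what distance does it stand from C5? We also keep an eye on the carbon-carbon contact between the chain and C5. In the calculation, at 76% of the stretch of the path in which the bonds change the electronic energy at B3LYP-D3(BJ)/def2-SVP in the gas phase is 30.9 kcal/mol above the complex of the two partners, with C4-C5 at 1.59 Å (bond order 0.91), C1-N9 at 1.54 Å (0.96), C5-N9 at 1.78 Å (0.41).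

That leaves the question of sequence for the bond that is made at C5 and the bond that is given up at C5. Both involve the same carbon. The computed bond orders settle this pair: along the path C4-C5 changes before C5-N9.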